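`[H]/N=[CH:7]\[CH2:1][C@@H:5](N)[NH:8]O`

Start with the ring in which everything happens: at the saddle point the reacting atoms C1, C5, N8 and C7 form a ring of four atoms. What has to be known before any energy is named? The connectivity. In the reactant `[H]/N=[CH:7]\[CH2:1][C@@H:5](N)[NH:8]O` the methylene carbon C1 is joined to the imine carbon C7 on one side and to C5 on the other. C5 carries an amino group and the nitrogen N8, which bears a hydroxyl group. The products are `N[CH:5]=[CH2:1]` and `[H]/N=[CH:7]\[NH:8]O`. Reading one side against the other gives the changes. C1-C7 breaks. C5-N8 breaks. N8-C7 forms, so N8 leaves C5 and ends on the imine carbon. C5-C1 rises to a double bond, and this pair of carbons departs as the enamine.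

Two questions are open now. How high is the barrier of such a four-atom exchange? And how does the number differ from level to level, when the structures are kept as they were optimised? An energy means nothing until its convention is fixed: barriers are counted from the minimum at the reactant end of the path; unless something else is named they are given in electronic energy, in the gas phase, at B3LYP-D3(BJ)/def2-SVP.

With that settled, the geometry's own level comes up for questioning, and the calculation finds a barrier in electronic energy above the minimum at the reactant end of the path at B3LYP-D3(BJ)/def2-SVP in the gas phase that comes to 57.6 kcal/mol. What does the same method without its dispersion term give on the same structures? The single points yield a barrier in electronic energy above the minimum at the reactant end of the path at B3LYP/def2-SVP//B3LYP-D3(BJ)/def2-SVP in the gas phase that comes to 57.5 kcal/mol. And the third level? There the computed result is a barrier in electronic energy above the minimum at the reactant end of the path at ωB97M-V/def2-TZVP//B3LYP-D3(BJ)/def2-SVP in the gas phase that comes to 60.5 kcal/mol.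

A sceptic also asks where the path ends. The energy between the two end minima is a reaction energy of 2.2 kcal/mol in electronic energy between the minima at the two ends of the path at B3LYP-D3(BJ)/def2-SVP in the gas phase. Next to it stands a reaction energy of 1.5 kcal/mol in electronic energy between the minima at the two ends of the path at B3LYP/def2-SVP//B3LYP-D3(BJ)/def2-SVP in the gas phase. The third level returns a reaction energy of 6.2 kcal/mol in electronic energy between the minima at the two ends of the path at ωB97M-V/def2-TZVP//B3LYP-D3(BJ)/def2-SVP in the gas phase.

What remains is the size of each shift against the geometry's own level. As for the dispersion term, at B3LYP-D3(BJ)/def2-SVP, in electronic energy, the D3(BJ) dispersion term moves the barrier, counted from the minimum at the reactant end of the path, by 0.1 kcal/mol, which counts as about the same. As for the third level, going from B3LYP-D3(BJ)/def2-SVP to ωB97M-V/def2-TZVP//B3LYP-D3(BJ)/def2-SVP, in electronic energy in the gas phase, raises the barrier, counted from the minimum at the reactant end of the path, by 3.0 kcal/mol.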